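How high is the barrier of this step, and what does the complex look like on the way up? The answer starts from the drawing: `[CuH:3]<-1(<-[CH2:1]=[CH:4]1Cn1c(=O)n2c(c(Br)nc2CCC)cn1)<-[C]1N(C=CN1c1c(cc(cc1C)C)C)c1c(C)cc(C)cc1C>>[Cu:3](<-[C]1N(c2c(cc(cc2C)C)C)C=CN1c1c(C)cc(C)cc1C)[CH2:1][CH2:4]Cn1c(=O)n2c(c(Br)nc2CCC)cn1`. Arrows in the drawing mark atoms through which ligands lend electrons to the metal, and neighbouring carbons with arrows are held side-on as one unit. Read that way, the start has copper Cu3 holding hydrogen H3 and the alkene made of C1 and C4. At the start Cu3 holds a dimesityl imidazolylidene carbene. The alkene is terminal: C1 is a bare methylene end, while C4 carries a methylene link to a ring nitrogen of a fused heterocycle. That heterocycle joins a six-membered ring holding a carbonyl to a five-membered ring that bears bromine and a propyl chain. The heterocycle sits away from the moving atoms and stays untouched in the drawing. As the drawing has it, C4-H3 forms, and Cu3-H3 and Cu3-C4 break. What kind of step is this? The step is an insertion of an alkene into a copper-hydrogen bond that leaves copper on the end carbon. The direction of addition was set by the drawing and not found by the calculation, and the direction with Cu3 on C4 is not told here. The neural network potential OrbMol v2 produced both geometries and energies; the potential was trained to reproduce ωB97M-V/def2-TZVPD, and a small network, taught at that level on copper hydride insertions that leave copper on the inner carbon and on like steps at other metals, but on none that leave copper on the end carbon, corrected both geometries and energies. The drawing leaves several things open, and they are best put as questions. What spin does the complex carry? The complex was taken as a singlet throughout. Does another part of the substrate compete for the hydride? No other reactive group of the molecule was tried. Where does the step stand in the wider chemistry? This is a single step of the cycle, from a complex treated as formed. Now the shape, starting with the hydrogen in transit. How far has H3 travelled between copper and carbon? At the outset Cu3-H3 is 1.57 Å, at the top 1.63 Å, and at the top C4-H3 measures 1.56 Å. Has copper let go of C4 by then? Cu3-C4 is 2.04 Å at the outset and 2.05 Å at the top. What becomes of the alkene link? C4-C1 moves from 1.38 Å at the outset to 1.44 Å at the top. At the finish the drawing shows an alkyl copper complex, with the carbene still in place and C4 now carrying the former H3 beside its heterocycle arm. No bond lengths are given for the end, as too few were checked. That leaves the energies. Barriers count from the starting minimum, as gas-phase electronic energy. The path from the hydride complex to the alkyl complex passes over a saddle point 15.0 kcal/mol above the start. One starting conformer stands behind the barrier. How far downhill does the step run? The second minimum sits 18.0 kcal/mol below the first. Going from the alkyl complex back over the same saddle takes 33.0 kcal/mol for the reverse step. One caution belongs to the answer: zero-point energy is not part of the electronic energies, and a hydrogen moves in this step.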